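`N1(CCCOc2ccc(C[N:4]3[CH2:2][CH2:7][CH:5]([Cl:1])[CH2:3][CH2:6]3)cc2)CCCCC1`

Every bond stays in place on both sides of this step. The chlorine stays on C5. The benzyl group stays on N4, and its oxygen chain still ends in another piperidine ring. Here is the drawing: `N1(CCCOc2ccc(C[N:4]3[CH2:2][CH2:7][CH:5]([Cl:1])[CH2:3][CH2:6]3)cc2)CCCCC1`. I read the moving part off it: C7-C2-N4-C6-C3-C5. That is the whole ring carrying N4 and C5. The motion is a piperidine ring leaving its chair. I want numbers before I judge anything. Both geometries and energies are those of a neural network potential, OrbMol v2. In the chair, Cl1 on C5 is axial.

The forecaster began from the all-carbon ring, with its cost of leaving the chair at a half-chair-like crest and its twist-boat some way above the chair. Swapping a ring carbon for nitrogen seemed to soften that a little, since torsion about the carbon–nitrogen bonds was cheaper and the nitrogen carried a lone pair in place of a hydrogen, leaving fewer eclipsing contacts at the crest. The benzyl-type group on N4 was judged to stay equatorial-like throughout, and its long tail, far from C5, to act as a spectator as long as it stayed folded the same way. The chlorine seemed to matter more: axial at the start, Cl1 met gauche and syn-axial contacts with axial hydrogens and had a poorly aligned dipole, which lifted the starting chair a little. Moving to the twist-boat looked set to ease that strain by splaying Cl1 into an isoclinal position, pulling barrier and endpoint down a little against the plain ring. Eclipsing of the carbon–chlorine bond at the crest was thought to give some of that back, though the long bond limited it. The forecaster settled on a barrier and an endpoint a little under those of the all-carbon ring.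

Now I turn to the calculation. First the shapes. The ring sets out as a chair and finishes as a twist-boat. Then the climb. Numbers mean gas-phase electronic energy, measured from the starting form, if nothing else is said. The step passes over a 10.3 kcal/mol barrier in electronic energy. The path started from one starting conformer. I hold the forecast against that. The guess for the barrier in electronic energy, 9.4 kcal/mol, turned out 0.9 kcal/mol too low. Thermal terms give a free energy barrier of 10.9 kcal/mol at 298 K (Grimme's treatment of low modes). Next comes the endpoint. The step ends 4.9 kcal/mol above its start in electronic energy. For end minus start in electronic energy the guess stood at 4.8 kcal/mol, 0.1 kcal/mol too low. In free energy at 298 K the end lies at 4.8 kcal/mol against the start. I also note 5.4 kcal/mol in electronic energy for the reverse step. I look at the ring itself now. The ring's puckering amplitude is 0.51 Å in the chair, 0.48 Å in the transition structure and 0.71 Å in the twist-boat. I track the atom carrying the benzyl group as well. The total of the bond angles around N4 moves from about 350° through 346° in the transition structure to about 350°. I keep the origin of these numbers in view. The potential approximates ωB97M-V/def2-TZVPD. My last check is on the chair itself. A chair with an axial group need not be the lower of the ring's two chairs. Other ways out of this chair, and the other chair, were not computed.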